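Start with what is drawn. In the ketene `C[C:3](C)=[C:1]=O`, C3 carries two methyl groups and is double-bonded to C1, which also holds the ketene oxygen. In the carbonyl compound `CCC[CH:6]=[O:2]`, C6 carries a propyl group and a hydrogen and is double-bonded to O2. What must change can be read from the product `CCC[C@H:6]1[O:2][C:1](=O)[C:3]1(C)C`: C3-C6 forms, C1-O2 forms, C3-C1 drops to a single bond and C6-O2 drops to a single bond. C3, C1, O2 and C6 make up a four-membered ring in that drawn product.

As drawn, from left to right, this step is a [2+2] cycloaddition of a ketene with a carbonyl compound to a beta-lactone.

What has to be known next is where the geometries come from: the saddle point and the minima on both sides were optimised at B3LYP-D3(BJ)/def2-SVP, and ωB97M-V/def2-TZVP and ωB97X-D/def2-SVP are single points on those geometries. Three questions stay open. How high is the saddle point? How much does that height depend on the level? What does the reaction energy come to at each level?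

Every number needs a stated basis: unless something else is named, an energy here is an electronic energy at B3LYP-D3(BJ)/def2-SVP in the gas phase, and a barrier is counted from the separated molecules.

Begin with the differences, before any height is trusted. What does going to ωB97M-V/def2-TZVP do to the barrier? Set against B3LYP-D3(BJ)/def2-SVP, ωB97M-V/def2-TZVP//B3LYP-D3(BJ)/def2-SVP raises the barrier, counted from the separated molecules, by 4.3 kcal/mol, both in electronic energy in the gas phase. And going to ωB97X-D/def2-SVP? Set against B3LYP-D3(BJ)/def2-SVP, ωB97X-D/def2-SVP//B3LYP-D3(BJ)/def2-SVP raises the barrier, counted from the separated molecules, by 3.6 kcal/mol, both in electronic energy in the gas phase.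

A shift still leaves the height itself open, so what are the barriers? On the geometries optimised at B3LYP-D3(BJ)/def2-SVP, the saddle point's and those of the minima on both sides, the barrier in electronic energy above the separated molecules in the gas phase comes to 22.0 kcal/mol at B3LYP-D3(BJ)/def2-SVP, 26.4 kcal/mol at ωB97M-V/def2-TZVP and 25.6 kcal/mol at ωB97X-D/def2-SVP.

The last question concerns the two ends of the step, the reactants and the drawn product. For the step as drawn, the calculation finds a reaction energy in electronic energy between the separate, relaxed molecules of the two sides at B3LYP-D3(BJ)/def2-SVP in the gas phase that comes to -34.3 kcal/mol. Beside it stands a reaction energy in electronic energy between the separate, relaxed molecules of the two sides at ωB97M-V/def2-TZVP//B3LYP-D3(BJ)/def2-SVP in the gas phase that comes to -36.2 kcal/mol. The third figure is a reaction energy in electronic energy between the separate, relaxed molecules of the two sides at ωB97X-D/def2-SVP//B3LYP-D3(BJ)/def2-SVP in the gas phase that comes to -40.2 kcal/mol.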